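Start with what the two paths share. Both begin from the same pair of molecules, `[N-:9]=[N+:5]=[O:4]` and `CC(C)(C)[CH:6]=[CH2:3]`. Take the three-atom chain: you have N9 at one end, O4 at the other and N5 between them, with the formal charges on the two nitrogens. The partner is an alkene with a tert-butyl group on C6, and C3 is its methylene end. What has to happen? Each end of the chain must bond to an alkene carbon, so a ring closes, and it holds five atoms: O4, N5, N9, C3 and C6. On both paths O4-N5 drops to a single bond, and C6-C3 drops to a single bond as well.

Where, then, is the fork? It lies in which end of the chain meets which carbon. On the substituted carbon at oxygen path, O4-C6 forms and N9-C3 forms: `[N-:9]=[N+:5]=[O:4].CC(C)(C)[CH:6]=[CH2:3]>>CC(C)(C)[C@H:6]1[O:4][N:5]=[N:9][CH2:3]1`. Read the ring of the product, `CC(C)(C)[C@H:6]1[O:4][N:5]=[N:9][CH2:3]1`, starting at the carbon with the tert-butyl group: C6 is bonded to O4, O4 to N5, N5 to N9, N9 to C3, and C3 back to C6. On the substituted carbon at nitrogen path, O4-C3 forms and N9-C6 forms: `[N-:9]=[N+:5]=[O:4].CC(C)(C)[CH:6]=[CH2:3]>>CC(C)(C)[C@H:6]1[N:9]=[N:5][O:4][CH2:3]1`. Its product is `CC(C)(C)[C@H:6]1[N:9]=[N:5][O:4][CH2:3]1`, and now C6 is bonded to N9, N9 to N5, N5 to O4, O4 to C3, and C3 back to C6. You have the same atoms with different connections.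

What do you want to ask? How high is the barrier on each path? How do the two transition states differ? What do the two products give in energy?

Let us walk up to the transition states. On both paths the reacting atoms form a ring of five atoms there. Charges are IAO charges and bond orders are Wiberg bond orders in the IAO basis, at B3LYP-D3(BJ)/def2-SVP. Look at the two alkene carbons. One optimised saddle point has C6 with a charge of -0.06 e at the transition state of the substituted carbon at oxygen path, beside C3 with a charge of -0.28 e. Now swap the ends of the chain. The other saddle point has C6 with a charge of -0.12 e at the transition state of the substituted carbon at nitrogen path, beside C3 with a charge of -0.22 e.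

How high do these two saddle points stand? Here the level is ωB97M-V/def2-TZVP//B3LYP-D3(BJ)/def2-SVP in the gas phase, energies are told in electronic energy and a barrier is measured from the separated molecules, save where something else is named. From the substituted carbon at nitrogen path to the substituted carbon at oxygen path the barrier in electronic energy above the separated molecules at ωB97M-V/def2-TZVP//B3LYP-D3(BJ)/def2-SVP in the gas phase goes down by 1.8 kcal/mol, from 29.1 kcal/mol to 27.3 kcal/mol. The substituted carbon at oxygen path is favoured over the substituted carbon at nitrogen path, of the paths computed.

What sets the two transition states apart? Begin with the common ground: the two paths are about the same in the mean share of their change in bond order that the two forming bonds have made and the charge on N9, all at the transition state. Now you can turn to the differences. Take the oxygen end of the chain: the charge on O4 at the transition state of the substituted carbon at nitrogen path, -0.28 e, is more positive than that at the transition state of the substituted carbon at oxygen path, -0.31 e. And how do the two forming bonds compare with each other on each path? The synchronicity at the transition state of the substituted carbon at nitrogen path, 0.92, is larger than that at the transition state of the substituted carbon at oxygen path, 0.85.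

What about the products of the two paths? The reaction energy in electronic energy between the separate, relaxed molecules of the two sides at ωB97M-V/def2-TZVP//B3LYP-D3(BJ)/def2-SVP in the gas phase on the substituted carbon at nitrogen path, -13.3 kcal/mol, is higher than that on the substituted carbon at oxygen path, -14.7 kcal/mol. Here is a last comparison, and you can set it beside the gap you already have: the barrier in electronic energy above the separated molecules at B3LYP-D3(BJ)/def2-SVP in the gas phase on the substituted carbon at nitrogen path, 23.6 kcal/mol, is higher than that on the substituted carbon at oxygen path, 21.6 kcal/mol.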